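`c1c2nc(n(c2nc(n1)[NH:8][C@H:1]1[CH2:3][CH2:4][C@@H:5]([CH2:6][CH2:2]1)[O:7]CC)C1CCOCC1)Nc1ccc(F)cc1F`

Rings first: a purine core, a pyrimidine ring fused to an imidazole ring, holds every other ring on single bonds, and the cyclohexane you asked about hangs from a pyrimidine carbon through the amine nitrogen N8: `c1c2nc(n(c2nc(n1)[NH:8][C@H:1]1[CH2:3][CH2:4][C@@H:5]([CH2:6][CH2:2]1)[O:7]CC)C1CCOCC1)Nc1ccc(F)cc1F`. The imidazole ring carries a difluorophenyl ring through a second amine nitrogen, and a tetrahydropyran ring sits directly on one of its own nitrogens. No bond forms or breaks: this is a cyclohexane ring moving out of its chair. The moving loop is C5-C4-C3-C1-C2-C6, the whole cyclohexane. OrbMol v2 (a neural network potential) gave both geometries and energies. Follow it round: C1 bonds to C2 and C3, C2 to C6, C3 to C4, and C6 and C4 meet at C5. C1 carries N8 with the purine, and C5, across the ring, carries O7 with its ethyl group; C2, C3, C4 and C6 bear hydrogens alone. The drawing gives the bonds and the stereocentres at C1 and C5, but it leaves the ring's shape open. Where do O7 and N8 stand at the start? What shape does the ring reach? How far does it pucker on the way? What does the trip cost? In the chair, O7 on C5 is equatorial and N8 on C1 is equatorial. The two minima are a chair and a twist-boat. The ring's puckering amplitude moves from 0.58 Å through 0.60 Å in the transition structure to 0.79 Å. The potential was fitted to ωB97M-V with def2-TZVPD. Now for the cost of that trip. The measure is gas-phase electronic energy, from the first minimum. The ring crosses a 9.0 kcal/mol barrier. The path started from one initial conformer. The end lies 3.1 kcal/mol above the start, with 5.9 kcal/mol for the reverse step holding the ring in that well. This is the first leg of a ring inversion; the way on to the other chair was not computed.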